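`COC(=O)[C:9]1=[CH:5]C[CH:6]=[CH:2]1.CCC[CH:3]=[O:1]`

The one thing we change is the group on C9: a methoxycarbonyl group in one member, a methyl group in the other. Let us put the methoxycarbonyl reaction on the board, `COC(=O)[C:9]1=[CH:5]C[CH:6]=[CH:2]1.CCC[CH:3]=[O:1]>>CCC[C@H:3]1[C@@H:5]2C[C@@H:6]([CH:2]=[C:9]2C(=O)OC)[O:1]1`, and beside it the ring of the methyl member, `C[C:9]1=[CH:5]C[CH:6]=[CH:2]1`, which meets the same partner, `CCCC=O`.

Reading the drawing, two bonds form: C5-C3 and C6-O1. C5-C9 drops to a single bond, C9-C2 rises to a double bond, C2-C6 drops to a single bond, and C3-O1 drops to a single bond. The varied group stands on neither end of a forming bond. It sits on C9, next to C5, and C5 is an atom that forms a new bond.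

So we have two questions for the board. How high is the barrier in each member? And what do the two transition states look like, bond by bond?

Let us take the energy to begin with. Here the level is ωB97M-V/def2-TZVP//B3LYP-D3(BJ)/def2-SVP in the gas phase, energies are told in electronic energy and a barrier is measured from the separated molecules, save where something else is named. In the calculation, going from the methyl member to the methoxycarbonyl member raises the barrier in electronic energy above the separated molecules at ωB97M-V/def2-TZVP//B3LYP-D3(BJ)/def2-SVP in the gas phase by 1.3 kcal/mol, from 20.2 kcal/mol to 21.5 kcal/mol.

Now the transition states. In each member the reacting atoms form a ring of six atoms, and each is endo, with propyl as the reference group. We take the bonds one at a time, beginning beside the change. C5 is bonded to C9, and C5-C3 is the new bond at that atom. The methoxycarbonyl member shows a C5-C3 distance of 1.93 Å at the transition state of the methoxycarbonyl member. The methyl member comes to a C5-C3 distance of 1.96 Å at the transition state of the methyl member.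

Then we walk around the ring to the oxygen end. C9 is bonded to C2, and C2 to C6, where C6-O1 forms. What about that bond, and how evenly do the two new bonds progress? By bond order is meant the Wiberg bond order in the IAO basis, at B3LYP-D3(BJ)/def2-SVP. The two members are about the same in the C6-O1 distance, the mean share of their change in bond order that the two forming bonds have made and the synchronicity, all at the transition state.

Within each member, which of the two new bonds has come further? At the transition state of the methoxycarbonyl member, C6-O1 is less advanced than C5-C3, and at the transition state of the methyl member, C6-O1 is less advanced than C5-C3.

Where do the two saddle points stand along the path? The transition state is central in both members.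

And where does the step end? The reaction energy in electronic energy between the separate, relaxed molecules of the two sides at ωB97M-V/def2-TZVP//B3LYP-D3(BJ)/def2-SVP in the gas phase for the methyl member, -12.0 kcal/mol, and that for the methoxycarbonyl member, -12.5 kcal/mol, are about the same.

Last, we look at the two barriers again, and the barrier in electronic energy above the separated molecules at B3LYP-D3(BJ)/def2-SVP in the gas phase for the methyl member, 17.2 kcal/mol, and that for the methoxycarbonyl member, 17.1 kcal/mol, are about the same.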